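The forecaster thought of a shuttle the moment it saw the two structures. The reaction as drawn is `[H]/[N:5]=[C:4](\C)N.N[N:8](N)[CH3:9]>>C[C@@:4](N)([NH:5][CH3:9])[N:8](N)N`. Partner A is `[H]/[N:5]=[C:4](\C)N`, which bears C4 and N5, and partner B is `[CH3:9][N:8](N)N`, which bears N8 and C9. In partner A, C4 carries a methyl group and an amino group and is double-bonded to N5, which bears one hydrogen. In partner B, N8 carries two amino groups and the methyl carbon C9. Reading across the arrow, N8-C4 forms, C9-N5 forms, C9-N8 breaks, and C4-N5 drops to a single bond. The methyl carbon C9 moves from N8 to N5, and N8 joins C4. The reacting atoms C4, N5, C9 and N8 form a ring of four atoms at the transition state.

The forecaster pictured the methyl carbon reaching for both nitrogens on the same side. It reasoned that the single orbital of that carbon would overlap poorly with the two of them. The forecaster judged four-center moves of a saturated carbon to be among the costliest single steps. It argued that N5 should be a decent nucleophile. It mistakenly thought that N8 with its two amino groups would be a willing leaving group, though an uncharged amine-type nitrogen is a poor one. On that view, both features should trim the cost somewhat. The forecaster guessed a barrier from these points. For the geometry, the methyl group should sit midway between N5 and N8 with both contacts stretched. The forecaster reasoned that N8-C4 would be somewhat shorter than those contacts because the lone pair of N8 adding to C4 should lead the methyl migration. The forecaster concluded that the transition state should be central, with all three changing bonds equally far along.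

Now the calculation. The path has a single stage, with a single imaginary frequency of 512i cm-1. Next, the cost. What follows is electronic energy at M06-2X/def2-TZVP on geometries from B3LYP-D3(BJ)/def2-SVP in the gas phase wherever nothing else is named, with each barrier counted from the separated molecules. One figure is a barrier of 75.2 kcal/mol in electronic energy above the separated molecules at B3LYP-D3(BJ)/def2-SVP in the gas phase. The figure to carry forward is a barrier of 81.2 kcal/mol in electronic energy above the separated molecules at M06-2X/def2-TZVP//B3LYP-D3(BJ)/def2-SVP in the gas phase. The blind forecast of 54.0 kcal/mol for the barrier in electronic energy above the separated molecules at M06-2X/def2-TZVP//B3LYP-D3(BJ)/def2-SVP in the gas phase lies 27.2 kcal/mol under the calculated value.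

Where does the cost sit? Pulling each molecule out of shape takes energy. For partner A the calculation has an electronic distortion energy of partner A of 42.8 kcal/mol at B3LYP-D3(BJ)/def2-SVP in the gas phase. Partner B comes in with an electronic distortion energy of partner B of 65.9 kcal/mol at B3LYP-D3(BJ)/def2-SVP in the gas phase. Set against these stands an electronic interaction energy of -33.4 kcal/mol between the two distorted partners at the transition state at B3LYP-D3(BJ)/def2-SVP in the gas phase.

That leaves the ring itself. Take the contact from N8 to C4, which settles at an N8-C4 distance of 1.49 Å at the product end of the path. The optimised structure has an N8-C4 distance of 1.59 Å at the transition state. The forecast of 1.98 Å for N8-C4 is 0.39 Å longer than the calculated value. The contact from the methyl carbon to N5 settles at a C9-N5 distance of 1.45 Å at the product end of the path. The computed geometry has a C9-N5 distance of 2.27 Å at the transition state. The forecast of 2.12 Å for C9-N5 is 0.15 Å shorter than the calculated value and counts as a hit. The contact that the methyl carbon leaves runs from a C9-N8 distance of 1.46 Å at the reactant end of the path to a C9-N8 distance of 2.05 Å at the transition state.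

How far has each bond come, and where does the charge sit? The bond orders are of Wiberg's kind, in the IAO basis and the charges are IAO charges, at B3LYP-D3(BJ)/def2-SVP. On the charge, partner B has given up 0.24 e of charge at the transition state, and partner A has taken up 0.24 e of charge at the transition state. At N5 the charge moves from -0.53 e on N5 at the reactant end of the path to -0.65 e on N5 at the transition state. At N8 it moves from -0.09 e on N8 at the reactant end of the path to 0.04 e on N8 at the transition state. Bond by bond, the calculation assigns an N8-C4 bond order of 0.76 and a C9-N5 bond order of 0.43. The remaining two bonds carry a C9-N8 bond order of 0.44 and a C4-N5 bond order of 1.13. In terms of progress, N8-C4 stands at 83% of its change in bond order, and C9-N5 stands at 42% of its change in bond order. C9-N8 stands at 57% of its change in bond order. The guess that all three bonds would be equally far along does not hold: N8-C4 is well ahead of the other two. On average the three forming and breaking bonds stand at 60% of their change in bond order. The blind forecast that the transition state would be central does not hold: the transition state is late.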